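Which bonds have to be made and broken in `C=[CH:6][CH2:2][NH:1][CH:8]1OC1N>>N[C@H]1O[C-:8]1[NH+:1]=[CH2:2].C=[CH2:6]`? In this step a carbon-hydrogen bond forms, a carbon-carbon bond breaks, a carbon-hydrogen bond breaks and a carbon-nitrogen single bond becomes a double bond; the steps of its class, steps that start from one molecule, taken from two public data sets and computed anew, all share this pattern of bonds between the same elements. For the class it counts which bonds change and which of them share an atom, nothing else in the molecule; no member has more than 9 non-hydrogen atoms. Name them by their labels: C6-H8 forms, C8-H8 breaks, C2-C6 breaks, and C2-N1 rises to a double bond. What is the reactant? You have one neutral molecule with a three-membered ring of two carbons and one oxygen. C8 is one of those ring carbons, and the other ring carbon carries an amino group. What sits at C8? It bears H8, the ring oxygen, the other ring carbon and N1. N1 carries one hydrogen and links C8 to C2. C2 is a methylene carbon bonded to C6, the inner carbon of a terminal vinyl group. C6 carries one hydrogen of its own and a double bond to the terminal methylene carbon. Where does H8 end up? It starts on C8 and ends on C6, and the chain between those two carbons runs through N1 and C2. What do you have on the product side? You have two molecules. One is ethene, in which C6 now bears the former H8. The other has three new features: C2 is a methylene end double-bonded to N1, N1 carries a positive formal charge, and C8, now bonded to three atoms, carries a negative formal charge. In this class one molecule passes through the saddle point; level, geometries and harmonic frequencies: B3LYP-D3(BJ)/def2-SVP; an ideal gas, 298.15 K, 1 atm; barriers count from the minimum at the reactant end of the path. Zero-point energy, thermal enthalpy and entropy all change on the way up; the first two changes, and minus the temperature times the third, make the electronic barrier a free energy of activation. This step's barrier: 72.1 kcal/mol in electronic energy, 69.7 kcal/mol in free energy; the correction is -2.4 kcal/mol. Over 38 counted steps of the class: a median correction of -5.9 kcal/mol, -7.3 kcal/mol to -3.7 kcal/mol for four in five; this step's correction lies over that range. To estimate a further step of this class, take 5.9 kcal/mol off its electronic barrier and expect to be within 2.2 kcal/mol, as for at least four in five counted steps. On this step the rule predicts 66.2 kcal/mol, the calculation finds 69.7 kcal/mol, 3.5 kcal/mol away, outside the margin. With the geometries unchanged, a better level, ωB97M-V/def2-TZVP, gives this step an electronic barrier of 83.8 kcal/mol.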